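What can be read off the structures before anything is computed? The molecule `CC(=O)/[CH:1]=[N+:3](/C)[O-:6]` carries an acetyl group and a hydrogen on C1 and a methyl group on N3, with a formal positive charge on N3 and a formal negative charge on O6. Its partner, `C[Si](C)(C)[C:8]#[CH:7]`, has a trimethylsilyl group on C8 and a hydrogen on C7. C8 is therefore the substituted carbon of the triple bond, and C1 and O6 are the two atoms that can take up the ends of that triple bond.

What has to be settled, then, is which end goes where. There are two answers. One is drawn as `CC(=O)/[CH:1]=[N+:3](/C)[O-:6].C[Si](C)(C)[C:8]#[CH:7]>>CC(=O)[C@H:1]1[N:3](C)[O:6][CH:7]=[C:8]1[Si](C)(C)C`: C1-C8 forms and O6-C7 forms, and the silyl-bearing carbon ends up bonded to C1. This is the substituted carbon at carbon path. The other is drawn as `CC(=O)/[CH:1]=[N+:3](/C)[O-:6].C[Si](C)(C)[C:8]#[CH:7]>>CC(=O)[C@@H:1]1[N:3](C)[O:6][C:8]([Si](C)(C)C)=[CH:7]1`: C1-C7 forms and O6-C8 forms, and the silyl-bearing carbon ends up bonded to O6. This is the substituted carbon at oxygen path. Two bonds form on each path, and each product is a ring of five atoms. C1-N3 drops to a single bond in both, and C7-C8 drops to a double bond.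

What would one guess from the drawings alone? The forecaster reasoned that the acetyl group would make its molecule a poor donor. It reasoned that the pairing should be governed by that molecule accepting density from the silyl-bearing molecule. The forecaster thought that the acceptor orbital would be concentrated on C1 and that the donor orbital would be largest on C7. The forecaster inferred that first contact should join C1 and C7. The forecaster thought that the silyl group next to the acetyl-bearing carbon would raise the barrier of the substituted carbon at carbon path. The forecaster expected that the substituted carbon at oxygen path would have the lower barrier.

Energies now enter, and a convention comes with them: here the level is ωB97M-V/def2-TZVP//B3LYP-D3(BJ)/def2-SVP in the gas phase, energies are told in electronic energy and a barrier is measured from the separated molecules, save where something else is named. The blind forecast that the substituted carbon at oxygen path would have the lower barrier does not hold: the barrier in electronic energy above the separated molecules at ωB97M-V/def2-TZVP//B3LYP-D3(BJ)/def2-SVP in the gas phase on the substituted carbon at carbon path, 9.4 kcal/mol, and that on the substituted carbon at oxygen path, 9.6 kcal/mol, are about the same.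

A sceptic wants that gap as a number of its own. The barrier in electronic energy above the separated molecules at ωB97M-V/def2-TZVP//B3LYP-D3(BJ)/def2-SVP in the gas phase of the substituted carbon at oxygen path and that of the substituted carbon at carbon path lie 0.2 kcal/mol apart, which counts as about the same. The substituted carbon at carbon path and the substituted carbon at oxygen path lie too close to name a winner.

The next thing to know is what the two transition states look like. In each, the reacting atoms form a ring of five atoms, and the carbonyl of the acetyl group is s-trans to the C1-N3 bond. Any talk of how far a bond has come needs a convention: bond orders are Wiberg bond orders in the IAO basis and charges are IAO charges, at B3LYP-D3(BJ)/def2-SVP.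

How far have the new bonds come when the silyl-bearing carbon goes to C1 in the one arrangement? C1-C8 has covered 32% of the way to its product bond order at the transition state of the substituted carbon at carbon path, and O6-C7 has covered 35% of the way to its product bond order. O6-C7 and C1-C8 are about equally far along at the transition state of the substituted carbon at carbon path. And in the other arrangement? C1-C7 has covered 42% of the way to its product bond order at the transition state of the substituted carbon at oxygen path, and O6-C8 has covered 28% of the way to its product bond order.

Where do these saddle points stand on the way from the separated molecules to the ring? The transition state is early in both paths.

Do the charges tell the two structures apart? C1 is the place to ask. The charge on C1 at the transition state of the substituted carbon at carbon path, -0.08 e, and that at the transition state of the substituted carbon at oxygen path, -0.08 e, are about the same. O6 is the other end of the same molecule, and there the charge on O6 at the transition state of the substituted carbon at carbon path, -0.40 e, is more positive than that at the transition state of the substituted carbon at oxygen path, -0.43 e. The two carbons of the triple bond remain to be asked about. The calculation assigns -0.37 e on C8 at the transition state of the substituted carbon at carbon path and -0.12 e on C7. The rival saddle point carries -0.21 e on C7 at the transition state of the substituted carbon at oxygen path and -0.27 e on C8.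

What of the two rings once they are closed? The reaction energy in electronic energy between the separate, relaxed molecules of the two sides at ωB97M-V/def2-TZVP//B3LYP-D3(BJ)/def2-SVP in the gas phase on the substituted carbon at oxygen path, -44.0 kcal/mol, is higher than that on the substituted carbon at carbon path, -46.4 kcal/mol.

One check remains for a doubter: what do the barriers come to at the level of the geometries? The barrier in electronic energy above the separated molecules at B3LYP-D3(BJ)/def2-SVP in the gas phase on the substituted carbon at carbon path, 4.2 kcal/mol, and that on the substituted carbon at oxygen path, 4.9 kcal/mol, are about the same.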